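`N#Cc1ccc([C:2]#[N+:6][N-:1][CH:7]=[CH2:4])cc1`

The bonds that have to be made and broken here lie along the atoms C2, N6, N1, C7 and C4, labelled in the reaction as drawn: `N#Cc1ccc([C:2]#[N+:6][N-:1][CH:7]=[CH2:4])cc1>>N#Cc1ccc([C:2]2=[N:6][N:1]=[CH:7][CH2:4]2)cc1`. As drawn, from left to right, this step is a 1,5-electrocyclisation of an N-vinyl nitrile imine. The reactant is neutral overall and carries two formal charges, a positive one on N6 and a negative one on N1. C2 is the carbon of the nitrile imine unit: it bears a benzene ring, whose cyano group stands para to C2, and it is joined to N6 by a triple bond. N6 has no substituent beyond C2 and N1. N1 is joined by single bonds to N6 and to C7. C7 bears one hydrogen and is joined by a double bond to C4, the methylene end of the vinyl group. The five labelled atoms thus make an open chain with C2 at one end and C4 at the other. The one bond that forms is C2-C4, between these two ends. No bond breaks outright: every connection of the reactant is present in the product. C2-N6 drops to a double bond. C7-C4 drops to a single bond. N1-C7 rises to a double bond. N1-N6 is drawn as a single bond on both sides of the arrow. Counted in drawn bonds, N6 has four in the reactant and three in the product, and N1 has two in the reactant and three in the product. What is new in the product is a five-membered ring with no formal charge on any of its atoms. Its methylene carbon is C4, which keeps both hydrogens and now has C2 and C7 as neighbours. In this class one molecule passes through the saddle point; level, geometries and harmonic frequencies: B3LYP-D3(BJ)/def2-SVP; an ideal gas, 298.15 K, 1 atm; barriers count from the reactant at its lowest located minimum. The Gibbs free energy of activation is the electronic barrier plus the changes in zero-point energy and thermal enthalpy, plus the entropy term, which is minus the temperature times the change in entropy. In electronic energy 18.4 kcal/mol, in free energy 19.1 kcal/mol: this reaction's correction comes to +0.7 kcal/mol. The entropy term alone comes to +2.1 kcal/mol: a single molecule keeps its translation and nearly all its rotation on the way to the saddle point. 99 reactions of the class are counted: their median correction is +0.7 kcal/mol, and four of five run from -0.1 kcal/mol to +1.2 kcal/mol; here it lies inside that range. What to try on a further reaction of the class: add 0.7 kcal/mol, allow a margin of 0.8 kcal/mol; at least four cases in five stayed inside that. 18.4 kcal/mol plus 0.7 kcal/mol makes 19.1 kcal/mol; computed: 19.1 kcal/mol; the gap, 0.0 kcal/mol, lies inside the margin.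

How often such an estimate holds was counted on some computed cases of the class; for further cases it may hold less often.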